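`C[S:2]Cc1cccc(Cl)c1.C[CH2:8][Cl:9]`

Start with what you can read off the two molecules. S2 carries a methyl group and a benzyl group, and the benzyl ring bears a chlorine in the meta position. C8 is a methylene carbon with one methyl group and Cl9 on it. Here is the step as drawn: `C[S:2]Cc1cccc(Cl)c1.C[CH2:8][Cl:9]>>C[S@@+:2](Cc1cccc(Cl)c1)[CH2:8]C.[Cl-:9]`.

The step drawn here, read from left to right, is a bimolecular alkylation of a sulfide by an alkyl halide to a sulfonium salt.

The bond S2-C8 forms and the bond C8-Cl9 breaks. Two neutral molecules stand on the left, while a positively charged sulfur and a chloride anion stand on the right.

What should you expect before any calculation? One would expect S2 to act as the nucleophile and to attack C8 from the back side, with Cl9 leaving as chloride. The forecaster reasoned that the ring chlorine would slightly deactivate the sulfur. It reasoned that the methyl group on C8 would add mild hindrance. The forecaster expected a polar medium to stabilise the charge-separated transition state relative to the neutral reactants. And the end of the step? The forecaster thought the carbon-chlorine bond would be stronger than the new carbon-sulfur bond. It reasoned that solvation would recover only part of the cost of separating the charges. The forecaster expected a step that ends mildly uphill.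

So how high is the climb? Here is how we count from now on: the level is ωB97M-V/def2-TZVP//B3LYP-D3(BJ)/ma-def2-SVP (with p functions on hydrogen) in a conductor-like polarizable continuum model of acetonitrile and the energies are given in electronic energy, unless something else is named; a barrier is counted from the separated molecules; the geometries were optimised in that medium too. For this saddle point, the calculation finds a 22.9 kcal/mol barrier in electronic energy above the separated molecules at ωB97M-V/def2-TZVP//B3LYP-D3(BJ)/ma-def2-SVP (with p functions on hydrogen) in a conductor-like polarizable continuum model of acetonitrile.

The blind forecast of 27.0 kcal/mol for the barrier in electronic energy above the separated molecules at ωB97M-V/def2-TZVP//B3LYP-D3(BJ)/ma-def2-SVP (with p functions on hydrogen) in a conductor-like polarizable continuum model of acetonitrile was 4.1 kcal/mol too high.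

Keep that figure in mind and walk through the kinds of energy, starting from the bare electronic energy. Next comes a 22.6 kcal/mol barrier in electronic energy with zero-point energy above the separated molecules at ωB97M-V/def2-TZVP//B3LYP-D3(BJ)/ma-def2-SVP (with p functions on hydrogen) in a conductor-like polarizable continuum model of acetonitrile. Enthalpy brings a 23.1 kcal/mol barrier in enthalpy above the separated molecules at ωB97M-V/def2-TZVP//B3LYP-D3(BJ)/ma-def2-SVP (with p functions on hydrogen) in a conductor-like polarizable continuum model of acetonitrile.

What is the free energy of activation? It is the height that sets the rate constant of a step at a given temperature, with the thermal motion of the molecules counted in.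

Here you get a 32.6 kcal/mol barrier in free energy (harmonic, 1 atm) above the separated molecules at ωB97M-V/def2-TZVP//B3LYP-D3(BJ)/ma-def2-SVP (with p functions on hydrogen) in a conductor-like polarizable continuum model of acetonitrile. Now treat the low modes differently and you arrive at a 34.4 kcal/mol barrier in free energy (low modes after Grimme, 1 atm) above the separated molecules at ωB97M-V/def2-TZVP//B3LYP-D3(BJ)/ma-def2-SVP (with p functions on hydrogen) in a conductor-like polarizable continuum model of acetonitrile. Move the standard state and the harmonic treatment gives a 30.8 kcal/mol barrier in free energy (harmonic, 1 M) above the separated molecules at ωB97M-V/def2-TZVP//B3LYP-D3(BJ)/ma-def2-SVP (with p functions on hydrogen) in a conductor-like polarizable continuum model of acetonitrile. With that same standard state, the low-mode treatment gives a 32.5 kcal/mol barrier in free energy (low modes after Grimme, 1 M) above the separated molecules at ωB97M-V/def2-TZVP//B3LYP-D3(BJ)/ma-def2-SVP (with p functions on hydrogen) in a conductor-like polarizable continuum model of acetonitrile.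

What does the level of theory do? On the geometries optimised at B3LYP-D3(BJ)/ma-def2-SVP (with p functions on hydrogen), the saddle point's and those of the minima on both sides, the barrier in electronic energy above the separated molecules in a conductor-like polarizable continuum model of acetonitrile comes to 14.1 kcal/mol at B3LYP-D3(BJ)/ma-def2-SVP (with p functions on hydrogen), 16.5 kcal/mol at B3LYP-D3(BJ)/def2-TZVP, 23.7 kcal/mol at M06-2X/def2-TZVP and 22.9 kcal/mol at ωB97M-V/def2-TZVP.

Last, turn to the medium around the molecules. Going from the gas phase to a conductor-like polarizable continuum model of dichloromethane at B3LYP-D3(BJ)/ma-def2-SVP (with p functions on hydrogen), both on the geometries optimised in a conductor-like polarizable continuum model of acetonitrile, in electronic energy, lowers the barrier, counted from the separated molecules, by 9.9 kcal/mol. The second medium is the one used for the geometries: going from the gas phase to a conductor-like polarizable continuum model of acetonitrile at B3LYP-D3(BJ)/ma-def2-SVP (with p functions on hydrogen), both on the geometries optimised in a conductor-like polarizable continuum model of acetonitrile, in electronic energy, lowers the barrier, counted from the separated molecules, by 11.2 kcal/mol. The third completes the set: going from the gas phase to a conductor-like polarizable continuum model of water at B3LYP-D3(BJ)/ma-def2-SVP (with p functions on hydrogen), both on the geometries optimised in a conductor-like polarizable continuum model of acetonitrile, in electronic energy, lowers the barrier, counted from the separated molecules, by 11.5 kcal/mol.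

Where does the step lead? The path has a reaction energy in electronic energy between the minima at the two ends of the path at ωB97M-V/def2-TZVP//B3LYP-D3(BJ)/ma-def2-SVP (with p functions on hydrogen) in a conductor-like polarizable continuum model of acetonitrile that comes to -5.5 kcal/mol. The same path also carries a reaction energy in electronic energy between the minima at the two ends of the path at B3LYP-D3(BJ)/ma-def2-SVP (with p functions on hydrogen) in a conductor-like polarizable continuum model of acetonitrile that comes to -8.9 kcal/mol. The two sides show a reaction energy in electronic energy between the separate, relaxed molecules of the two sides at ωB97M-V/def2-TZVP//B3LYP-D3(BJ)/ma-def2-SVP (with p functions on hydrogen) in a conductor-like polarizable continuum model of acetonitrile that comes to 0.0 kcal/mol.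

The blind forecast of 4.0 kcal/mol for the reaction energy in electronic energy between the separate, relaxed molecules of the two sides at ωB97M-V/def2-TZVP//B3LYP-D3(BJ)/ma-def2-SVP (with p functions on hydrogen) in a conductor-like polarizable continuum model of acetonitrile was 4.0 kcal/mol too high.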